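We start with what is on the board. `[H]/[N:9]=[CH:8]/C` carries H8 on C8 and H9 on N9, and both hydrogens go across to the double bond of the alkene partner. One partner is `[CH2:4]=[C:1](C)C=O`, the formyl member; the other is `[CH2:4]=[C:1](C)CC`, the ethyl member. C1 carries a methyl group in both members, and its other group is the one change: formyl or ethyl. That varied group stands directly on C1, an atom where a new bond forms to H8, while C4 is the methylene end that takes H9. C1-H8 and C4-H9 form, C8-H8 and N9-H9 break, and the reacting atoms make a ring of six atoms at the transition state.

The forecaster reasoned that H8 would leave C8 with hydride character. It thought that C1 would take up such a hydrogen best when electron-poor. The forecaster argued that the alkyl groups of the ethyl member would push electron density into the double bond and make C1 a poor acceptor. In the forecaster's view the formyl group would withdraw electron density and would spread negative character at C1 into the carbonyl. The forecaster expected the formyl member to have the lower barrier, with a clear gap to the ethyl member.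

What follows is electronic energy at ωB97M-V/def2-TZVP on geometries from B3LYP-D3(BJ)/def2-SVP in the gas phase wherever nothing else is named, with each barrier counted from the complex of the two partners. On the ordering of the two barriers, the blind forecast that the formyl member would have the lower barrier holds: the barrier in electronic energy above the complex of the two partners at ωB97M-V/def2-TZVP//B3LYP-D3(BJ)/def2-SVP in the gas phase for the ethyl member, 41.4 kcal/mol, is higher than that for the formyl member, 40.1 kcal/mol. The blind forecast of 5.0 kcal/mol for the gap by which the formyl member would lie below the other, both barriers taken in electronic energy above the complex of the two partners at ωB97M-V/def2-TZVP//B3LYP-D3(BJ)/def2-SVP in the gas phase, came out 3.7 kcal/mol too large. In the calculation, the barrier in electronic energy above the complex of the two partners at ωB97M-V/def2-TZVP//B3LYP-D3(BJ)/def2-SVP in the gas phase of the ethyl member lies 1.3 kcal/mol above that of the formyl member.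

Now we look at each transition state. Bond orders are Wiberg bond orders in the IAO basis and charges are IAO charges, at B3LYP-D3(BJ)/def2-SVP. The varied group stands on C1. The next bond to ask about is C1-H8. We read off C1-H8 measuring 1.52 Å at the transition state of the formyl member, beside C1-H8 measuring 1.49 Å at the transition state of the ethyl member. The partner bond to ask about is C4-H9, at the methylene end. C4-H9 at the transition state of the ethyl member, 1.32 Å, is longer than that bond at the transition state of the formyl member, 1.28 Å. Inside each structure we compare the two: C1-H8 at the transition state of the formyl member, 1.52 Å, is longer than C4-H9, 1.28 Å, and C1-H8 at the transition state of the ethyl member, 1.49 Å, is longer than C4-H9, 1.32 Å. At the transition state of the formyl member, C1-H8 is less advanced than C4-H9.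

Then the bonds being given up, with C8-H8 next. C8-H8 and C1-H8 are about equally far along at the transition state of the formyl member, and at the transition state of the ethyl member, C8-H8 and C1-H8 are about equally far along. The two members are about the same in the C8-H8 distance, the charge on C8, the charge on H9 and the charge on C4, all at the transition state. The remaining bond is N9-H9, where we read N9-H9 measuring 1.39 Å at the transition state of the formyl member and N9-H9 measuring 1.36 Å at the transition state of the ethyl member.

The atom carrying the varied group comes next: the charge on C1 at the transition state of the formyl member, -0.03 e, is more negative than that at the transition state of the ethyl member, 0.03 e. For the nitrogen, the charge on N9 at the transition state of the formyl member, -0.28 e, is more positive than that at the transition state of the ethyl member, -0.32 e. Along the path as a whole, the transition state is central in both members. As for where the step ends, the reaction energy in electronic energy between the minima at the two ends of the path at ωB97M-V/def2-TZVP//B3LYP-D3(BJ)/def2-SVP in the gas phase for the formyl member, -18.0 kcal/mol, and that for the ethyl member, -18.5 kcal/mol, are about the same.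

One more pair of barriers closes the board. The formyl member has a barrier of 32.0 kcal/mol in electronic energy above the complex of the two partners at B3LYP-D3(BJ)/def2-SVP in the gas phase for the formyl member. The ethyl member has a barrier of 33.6 kcal/mol in electronic energy above the complex of the two partners at B3LYP-D3(BJ)/def2-SVP in the gas phase for the ethyl member.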